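`C[Se@:6](=[O:3])[CH2:1][CH2:8]c1ccco1`

The ring to keep in view has five atoms: the reacting atoms Se6, O3, H8, C8 and C1. The step as drawn is `C[Se@:6](=[O:3])[CH2:1][CH2:8]c1ccco1>>C[Se:6][OH:3].c1coc([CH:8]=[CH2:1])c1`. As drawn, from left to right, this step is a selenoxide syn elimination.

The left side is one molecule, the selenoxide `C[Se@:6](=[O:3])[CH2:1][CH2:8]c1ccco1`, and Se6 is drawn as a stereocentre there. C1 and C8 are both methylene carbons in this molecule, and H8 is one of the two hydrogens on C8. Beyond the ring atoms, Se6 carries a methyl group, and C8 carries a furan ring, attached through the ring carbon next to the furan oxygen. The right side is two molecules: methylselenenic acid, `C[Se:6][OH:3]`, and a vinylfuran, `[CH2:1]=[CH:8]c1ccco1`. The acid contains Se6, O3 and H8, and the vinylfuran contains C1 and C8. O3-H8 is the new bond. C8-H8 breaks, and C1-Se6 breaks, which separates the two products. Se6-O3 drops to a single bond. C8-C1 rises to a double bond, with C1 as the terminal methylene of the vinyl group and C8 as the vinyl carbon on the furan ring. Se6 is no longer a stereocentre on the right side.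

In this class one molecule becomes two; a reaction energy here is the product side's energy less the reactant side's, taken between the separate, relaxed molecules of the two sides; the geometries, the harmonic frequencies and the energies all come from one level, B3LYP-D3(BJ)/def2-SVP in the gas phase; free energies are for ideal gases at 298.15 K, each species at 1 atm. This step has an electronic reaction energy of -2.7 kcal/mol; in free energy it stands at -16.3 kcal/mol: a correction of -13.6 kcal/mol. By itself the entropy term is -12.1 kcal/mol: each of the two products has translation and rotation of its own, where the one reactant had a single share; the remaining -1.5 kcal/mol of the correction comes from zero-point energy and thermal enthalpy. Across all classes, over 8,144 computed steps in which one molecule becomes two (none larger than 24 non-hydrogen atoms), -15.1 kcal/mol is the median correction, and from -17.1 kcal/mol to -13.3 kcal/mol lie four in five; for a step whose class is not counted, that gives: electronic reaction energy less 15.1 kcal/mol, margin 2.0 kcal/mol. That margin comes from the steps counted, most of which lose a small molecule, and does not hold for every class: many steps that split a molecule take off about 18 kcal/mol. Set apart as this class, 106 counted steps show a median correction of -15.1 kcal/mol, with -16.4 kcal/mol to -14.1 kcal/mol for four in five; this step's own correction lies over that range. To estimate the reaction energy in free energy of a further step of this class, take 15.1 kcal/mol off its electronic reaction energy and allow 1.3 kcal/mol, as far as that range reaches from the median; a margin here is on the correction alone, not on the reaction energy's own accuracy. This step by the coarser rule: -17.8 kcal/mol, against -16.3 kcal/mol from the calculation, a gap of 1.5 kcal/mol, inside that rule's margin of 2.0 kcal/mol. The class's rule, worked likewise: -2.7 kcal/mol less 15.1 kcal/mol gives -17.8 kcal/mol, 1.5 kcal/mol from the computed -16.3 kcal/mol, outside the class's margin of 1.3 kcal/mol; on this step neither rule is the closer.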